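Read from the drawn structures, the two partners are `[O-:7][N+:4]#[C:2]C1CC1` and `[CH2:5]=[C:1](C)CC`. In the first, C2 carries a cyclopropyl ring and is triply bonded to N4, which bears a formal positive charge and holds O7 with its formal negative charge. In the second, C1 carries a methyl and an ethyl group and is doubly bonded to C5, a methylene end with nothing but hydrogen on it. The product `CC[C@@:1]1(C)[CH2:5][C:2](C2CC2)=[N:4][O:7]1` is a ring of five atoms as drawn, in which O7 is attached to the carbon that bears both alkyl groups and C2 to the former methylene carbon. Two bonds form: C2-C5 is a new bond, and O7-C1 is a new bond. C5-C1 drops to a single bond. The bond between C2 and N4, drawn triple in the reactant, is drawn double in the product. C1 becomes a stereocentre with four different neighbours.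

At the saddle point the reacting atoms form a ring of five atoms. The saddle point and the minima on both sides were optimised at B3LYP-D3(BJ)/def2-SVP in the gas phase, and every other level discussed below is a single point on those structures. What this case can show is therefore narrow: how does the barrier of this one step differ when these same structures are evaluated at three other levels? And what does the reaction energy do in the same comparison?

A convention is needed at this point: unless something else is named, an energy here is an electronic energy at B3LYP-D3(BJ)/def2-SVP in the gas phase, and a barrier is counted from the separated molecules.

The shifts are taken level by level. To begin, set against B3LYP-D3(BJ)/def2-SVP, M06-2X/def2-TZVP//B3LYP-D3(BJ)/def2-SVP raises the barrier, counted from the separated molecules, by 7.5 kcal/mol, both in electronic energy in the gas phase. Next, set against B3LYP-D3(BJ)/def2-SVP, ωB97M-V/def2-TZVP//B3LYP-D3(BJ)/def2-SVP raises the barrier, counted from the separated molecules, by 4.4 kcal/mol, both in electronic energy in the gas phase. Finally, set against B3LYP-D3(BJ)/def2-SVP, ωB97X-D/def2-TZVP//B3LYP-D3(BJ)/def2-SVP raises the barrier, counted from the separated molecules, by 6.5 kcal/mol, both in electronic energy in the gas phase.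

With the shifts stated, the barriers themselves can be set side by side in the same order of levels: the barrier in electronic energy above the separated molecules in the gas phase, always with the saddle point and the minima on both sides as optimised at B3LYP-D3(BJ)/def2-SVP, comes to 8.4 kcal/mol at B3LYP-D3(BJ)/def2-SVP, 15.9 kcal/mol at M06-2X/def2-TZVP, 12.8 kcal/mol at ωB97M-V/def2-TZVP and 14.9 kcal/mol at ωB97X-D/def2-TZVP.

The reaction energies are a separate matter, since they involve only the minima. For the geometry's own level the calculation finds a -46.2 kcal/mol reaction energy in electronic energy between the separate, relaxed molecules of the two sides at B3LYP-D3(BJ)/def2-SVP in the gas phase. The single points on the same minima yield a -48.1 kcal/mol reaction energy in electronic energy between the separate, relaxed molecules of the two sides at M06-2X/def2-TZVP//B3LYP-D3(BJ)/def2-SVP in the gas phase. The next value in the series is a -52.5 kcal/mol reaction energy in electronic energy between the separate, relaxed molecules of the two sides at ωB97M-V/def2-TZVP//B3LYP-D3(BJ)/def2-SVP in the gas phase. The last entry for this cycloaddition is a -47.7 kcal/mol reaction energy in electronic energy between the separate, relaxed molecules of the two sides at ωB97X-D/def2-TZVP//B3LYP-D3(BJ)/def2-SVP in the gas phase.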